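I write both down: `C[C:10](C)=[CH2:2].N[O:7][CH3:6]>>C[C:10](C)([O:7]N)[CH2:2][CH3:6]` is the first reaction, `CN[CH:3]=[O:8].C[CH:5](O)O>>CN[CH:3]([OH:8])[C:5](C)(O)O` is the second reaction. When an alkene takes up methoxyamine across its carbon-carbon double bond, and a formamide takes up a diol across its carbon-oxygen double bond, which of the two has the higher barrier, and what gap lies between them in free energy?

I start on the left side of the first reaction. `C[C:10](C)=[CH2:2]` is the alkene. C10 bears two methyl groups. C2 is a methylene end, joined to C10 by the double bond. I count eight bonds to hydrogen here, all of them on carbon. The other molecule, `N[O:7][CH3:6]`, is methoxyamine. O7 stands in the middle of it, with the methyl carbon C6 on one side and an amino group on the other. Five bonds to hydrogen here: three on C6, two on the nitrogen.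

Now the right side. `C[C:10](C)([O:7]N)[CH2:2][CH3:6]` is one molecule, and I walk along it from C10. That carbon keeps its two methyl groups. It now bears O7 as well, and the amino group is still on that oxygen. Its fourth neighbour is C2, and C2 now bears C6. The methylene end and the methyl carbon have become an ethyl group on C10. I recount the hydrogens: six on the two methyl groups, two on C2, three on C6, two on the nitrogen. Each one sits on the atom it started on.

So I can list what changes. C6-C2 forms. O7-C10 forms. O7-C6 breaks. C10-C2 drops to a single bond. Two bonds form, one breaks, and the double bond of the alkene is gone. I read it like this: methoxyamine comes apart between O7 and C6, and its two ends land on the two alkene carbons. The methyl carbon lands on C2, the oxygen with its amino group on C10. The reacting atoms form a ring of four atoms at the transition state: C10, C2, C6 and O7.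

Then the second reaction, same walk. `CN[CH:3]=[O:8]` is the formamide. C3 bears one hydrogen, a double bond to O8 and a nitrogen, and that nitrogen carries a methyl group and a hydrogen of its own. Five bonds to hydrogen. `C[CH:5](O)O` is the diol. C5 bears a methyl group, two hydroxyl groups and H5. Six bonds to hydrogen, and H5 is the one on C5.

On the right, `CN[CH:3]([OH:8])[C:5](C)(O)O` is again one molecule. C3 keeps its hydrogen and its nitrogen. O8 now bears the former H5, and the carbonyl oxygen has become a hydroxyl group. The fourth neighbour of C3 is C5, which keeps its methyl group and both hydroxyl groups. Three hydroxyl groups now stand on two neighbouring carbons.

The list again. C5-C3 forms. H5-O8 forms. C5-H5 breaks. C3-O8 drops to a single bond. Two bonds form, one breaks, and the carbonyl double bond is gone. The diol comes apart between C5 and H5, and its two ends land on the two atoms of the carbonyl group. The carbon C5 lands on C3, the former H5 on O8. Here too the reacting atoms form a ring of four atoms at the transition state: C3, O8, H5 and C5. The two methyl groups and the two hydroxyl groups of the diol stay off the list.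

Now I lay the two accounts side by side. Both are a double bond taking up the two ends of a single bond that comes apart. Both lists have the same shape: two bonds form, one breaks, one double bond is gone. Neither drawing carries a formal charge on any atom, and neither product has a ring as drawn. Past that they part. The first reaction opens a carbon-carbon double bond, the second reaction a carbon-oxygen double bond. In the first reaction the ring at the transition state has three carbons and one oxygen. In the second reaction it has two carbons, one oxygen and one hydrogen. The first reaction carries its nitrogen through on oxygen, the second reaction on carbon.

On the two drawings, one or more of the bonds that form or break in the second reaction end at a hydrogen atom, in the first reaction none does; both start from two molecules and end as one; the two are paired because their electronic barriers lie within 5.0 kcal/mol, their heavy atoms within three, they share no molecule and are not of one class.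

All barriers here stand at ωB97M-V/def2-TZVP on geometries from B3LYP-D3(BJ)/def2-SVP in the gas phase; each barrier is counted from the separated molecules. Zero-point and thermal terms come from a frequency calculation at B3LYP-D3(BJ)/def2-SVP, at 298.15 K. I take the alkene with methoxyamine, then the formamide with the diol. For the first reaction, in kcal/mol: 76.2 in electronic energy, 75.2 with zero-point energy, 74.8 as an enthalpy, 86.8 as a free energy (harmonic, 1 atm), 85.1 as a free energy (low modes after Grimme, 1 M). For the second reaction, in kcal/mol: 77.7 in electronic energy, 74.9 with zero-point energy, 74.7 as an enthalpy, 86.7 as a free energy (harmonic, 1 atm), 85.2 as a free energy (low modes after Grimme, 1 M).

Each drawing has two molecules on its left and one on its right. From 1 atm to 1 M both free-energy barriers fall by 1.9 kcal/mol at 298.15 K (RT ln 24.46): in each reaction two molecules become one saddle point. The low modes' treatment after Grimme moves the first reaction's barrier by +0.2 and the second's by +0.4 kcal/mol in the last step, apart from the standard state.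

The second reaction's barrier is the higher by 1.5 kcal/mol in electronic energy; in free energy (low modes after Grimme, 1 M) no more than 1.0 kcal/mol lies between the two. Step by step, the first reaction's barrier less the second's changes by +1.8 with zero-point energy, by -0.2 on the way to enthalpy, by 0.0 on the way to free energy and by -0.2 kcal/mol in the last step: together +1.4 kcal/mol, from -1.5 kcal/mol in electronic energy to -0.1 kcal/mol in free energy (low modes after Grimme, 1 M); a plus raises the first reaction's barrier against the second's. The largest of the four parts is that of zero-point energy; in 57 of every 100 pairs of this kind (a hydrogen at the changing bonds in one reaction alone; both from two molecules to one) drawn as this one is, computed alike, in which one step leads at all, the same step leads. Adding zero-point energy moves the second reaction's barrier by -2.8 and the first reaction's by -1.0 kcal/mol: the second reaction's step is the lower by 1.8 kcal/mol.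

C5-H5 sits on the diol of the second reaction, at the carbon that also bears the methyl group and the two hydroxyl groups. The first reaction has thirteen modes above 2,500 cm-1 in the two separate molecules and thirteen at the saddle point; the second has eleven and ten; in both the first count equals the number of bonds to hydrogen atoms; the second reaction has one such mode fewer at its saddle point and one bond to hydrogen that breaks, C5-H5; the first reaction has none fewer and none that breaks.

Both drawings carry methyl groups whose hydrogens stay on their carbons. The first reaction's zero-point step has +0.5 from the modes above 2,500 cm-1 and -1.5 kcal/mol from all other modes together, the second's -4.5 and +1.7 kcal/mol: the part of the modes above 2,500 cm-1 is the lower in the second reaction, by 5.0 kcal/mol.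

Of all the atoms in my two rings of four, H5 is the one hydrogen. The zero-point step is the lower where a hydrogen is among the atoms whose bonds form or break, as in 67 of 100 pairs of this kind; here every pair of the kind is counted, whichever step leads, and only the two zero-point steps are compared. Stretches of bonds to hydrogen make up the modes above 2,500 cm-1; the second reaction's saddle point has one such stretch fewer than the two separate molecules, that of the bond to hydrogen that breaks, and that stretch's zero-point energy comes off the barrier; the modes above 2,500 cm-1 put 5.0 kcal/mol between the two zero-point steps, and all other modes together take back 3.2 kcal/mol of it.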